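The bonds to be made in `COC(=O)[c:6]1o[cH:5][cH:7][cH:9]1.C[N:3]=[O:2]>>COC(=O)[C@:6]12O[C@H:5]([CH:7]=[CH:9]1)[N:3](C)[O:2]2` are C5-N3 and C6-O2, two in all, and no bond breaks outright. As drawn, from left to right, this step is a hetero-Diels-Alder reaction of a diene with a heterodienophile.

The diene is `COC(=O)[c:6]1[cH:9][cH:7][cH:5]o1`, a furan ring with a methyl ester group on one ring carbon, and its four diene carbons run C6, C9, C7, C5 around the ring. The ring oxygen links the two ends of that chain, C5 and C6. The partner is `C[N:3]=[O:2]`, nitrosomethane, whose reacting part is the nitrogen-oxygen double bond N3-O2, with a methyl group on N3 and nothing further on O2.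

The two ends of the diene are unlike. C5 carries a hydrogen, while C6 carries the ester group and has no hydrogen. The two ends of the partner are unlike as well. In the reaction as drawn, N3 goes to C5, the end with the hydrogen, and O2 goes to C6, the end with the ester group.

Four drawn bonds change order. C5-C7 drops to a single bond, C9-C6 drops to a single bond, and C7-C9 rises to a double bond. N3-O2 drops to a single bond. At the transition state the reacting atoms form a ring of six atoms, and the step is endo.

The product `COC(=O)[C@@:6]12[CH:9]=[CH:7][C@@H:5](O1)[N:3](C)[O:2]2` has a new six-membered ring of C5, N3, O2, C6, C9 and C7, with the old ring oxygen now a bridge between C5 and C6. C6 bears the ester group, the bridging oxygen, O2 and C9; C5 bears its hydrogen, the bridging oxygen, N3 and C7.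

Gas phase, electronic energies, barriers from the separated molecules; the geometries come from B3LYP-D3(BJ)/def2-SVP. The barrier of this step: 21.1 kcal/mol at M06-2X/def2-TZVP; 20.1 kcal/mol at ωB97M-V/def2-TZVP; the move, -1.0 kcal/mol. Over 638 steps of the class, computed alike, that change has a median of -0.2 kcal/mol; its middle eight tenths run from -1.2 kcal/mol to +0.8 kcal/mol: this step lies inside that span. Between M06-2X/def2-TZVP and ωB97M-V/def2-TZVP the class's median move is small, -0.2 kcal/mol: on a next step of this class computed alike it is the allowance that counts: 1.0 kcal/mol around the barrier at M06-2X/def2-TZVP with the median added, as in eight of ten or more of these steps. This step's own sum, 20.9 kcal/mol, misses its barrier at ωB97M-V/def2-TZVP by 0.8 kcal/mol: within the allowance.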